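Draw two alkenes side by side: `C=C(C)C(=O)C(F)(F)F`, the trifluoroacetyl member, and `C=C(C)Oc1ccccc1`, the phenoxy member. Each meets the same small partner, `[CH2-][N+]#CC`, and five other alkenes go through the same reaction with it. Here is the trifluoroacetyl case as drawn: `C[C:3]#[N+:7][CH2-:5].C[C:2](C(=O)C(F)(F)F)=[CH2:8]>>C[C:3]1=[N:7][CH2:5][CH2:8][C@:2]1(C)C(=O)C(F)(F)F`. Here is the phenoxy case: `C[C:3]#[N+:7][CH2-:5].C[C:2](Oc1ccccc1)=[CH2:8]>>C[C:3]1=[N:7][CH2:5][CH2:8][C@:2]1(C)Oc1ccccc1`.

Learn the labels once and they serve for all seven. The partner brings C3, the carbon of the triple bond that carries a methyl, and C5, the methylene end with the formal negative charge. N7 sits between them with the formal positive charge. The alkene brings C2, which holds a methyl and the group that varies, and C8, a bare methylene end. Two bonds form, C3-C2 and C5-C8, while C2-C8 drops to a single bond and C3-N7 drops to a double bond. Every drawn product carries a five-membered ring with one nitrogen in it.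

The only thing that changes from member to member is the group on C2, and that group sits directly on a carbon that has to take up a new bond. The seven groups sort into four sets by what is attached to C2. In the trifluoroacetyl and propanoyl members, a carbonyl carbon sits directly on C2. In the 1,3-dioxolan-2-yl and dimethoxymethyl members, the attached carbon holds two oxygens. In the cyclobutyl and (methoxycarbonyl)methyl members, the attached carbon holds only carbon and hydrogen, and the (methoxycarbonyl)methyl group has its ester group on the next carbon out. The phenoxy member stands by itself, with C2 bonded directly to oxygen.

Anyone choosing a partner for this reaction has three questions. How high is each barrier? Do the lengths of the two new bonds at the transition state go along with it? How evenly do those two bonds build up?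

Barriers come first. Unless the sentence names something else, read every energy as electronic energy at ωB97M-V/def2-TZVP on geometries from B3LYP-D3(BJ)/def2-SVP in the gas phase and every barrier as measured from the separated molecules. With that settled, the seven alkenes line up in rising order of the barrier in electronic energy above the separated molecules at ωB97M-V/def2-TZVP//B3LYP-D3(BJ)/def2-SVP in the gas phase: the trifluoroacetyl member, -3.8 kcal/mol; the propanoyl member, -0.2 kcal/mol; the 1,3-dioxolan-2-yl member, 5.1 kcal/mol, and the (methoxycarbonyl)methyl member, 5.8 kcal/mol, and the dimethoxymethyl member, 5.9 kcal/mol, about the same; the cyclobutyl member, 8.2 kcal/mol; the phenoxy member, 10.0 kcal/mol. The series spans a range of 13.8 kcal/mol between the lowest and the highest value of the barrier in electronic energy above the separated molecules at ωB97M-V/def2-TZVP//B3LYP-D3(BJ)/def2-SVP in the gas phase in the series.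

Now for the structures at the saddle point. The calculation gives the trifluoroacetyl and propanoyl members a transition state in which the carbonyl group is turned s-trans to the reacting C2-C8 double bond. For those two carbonyl groups, C3-C2 at the transition state of the trifluoroacetyl member, 2.66 Å, is longer than C5-C8, 2.42 Å, and C3-C2 at the transition state of the propanoyl member, 2.54 Å, is longer than C5-C8, 2.47 Å. For the two groups with a pair of oxygens on one carbon, the optimised structures have lengths of 2.46 Å for C3-C2 and 2.52 Å for C5-C8 at the transition state of the 1,3-dioxolan-2-yl member and lengths of 2.43 Å for C3-C2 and 2.50 Å for C5-C8 at the transition state of the dimethoxymethyl member. The remaining carbon-linked groups give lengths of 2.42 Å for C3-C2 and 2.50 Å for C5-C8 at the transition state of the cyclobutyl member and lengths of 2.42 Å for C3-C2 and 2.50 Å for C5-C8 at the transition state of the (methoxycarbonyl)methyl member. With oxygen on C2, C3-C2 at the transition state of the phenoxy member, 2.33 Å, is shorter than C5-C8, 2.56 Å.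

Does the C3-C2 distance at the transition state go along with the barrier?

Among the seven members, in every pair that differs in both, the lower barrier in electronic energy above the separated molecules at ωB97M-V/def2-TZVP//B3LYP-D3(BJ)/def2-SVP in the gas phase goes with the longer C3-C2 distance at the transition state; in two further pairs the barrier differs though that distance does not.

And the C5-C8 distance?

Among the seven members, in every pair that differs in both, the lower barrier in electronic energy above the separated molecules at ωB97M-V/def2-TZVP//B3LYP-D3(BJ)/def2-SVP in the gas phase goes with the shorter C5-C8 distance at the transition state; in six further pairs the barrier differs though that distance does not.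

How evenly do the two new bonds build up? Bond orders are Wiberg bond orders in the IAO basis, at B3LYP-D3(BJ)/def2-SVP. Setting one new bond against the other, the calculation ranks the members in rising order of the synchronicity at the transition state: the trifluoroacetyl member, 0.50; the propanoyl member, 0.69; the 1,3-dioxolan-2-yl member, 0.94, and the dimethoxymethyl member, 0.96, and the (methoxycarbonyl)methyl member, 0.97, and the cyclobutyl member, 0.97, and the phenoxy member, 0.98, about the same.

How far along are the two bonds at that point? The transition state is early in all seven members. For the trifluoroacetyl alkene, the two forming bonds have made 15% of their change in bond order on average at the transition state of the trifluoroacetyl member. For the phenoxy alkene, the two forming bonds have made 24% of their change in bond order on average at the transition state of the phenoxy member, and C3-C2 and C5-C8 are about equally far along at the transition state of the phenoxy member.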